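In `C[S@:5](=[O:3])[S:1][CH2:4]c1ccoc1`, the sulfur S5 carries a methyl group and the oxygen O3, and its third bond runs to the second sulfur, S1. S5 is drawn as a stereocentre. S1 is joined to C4, a methylene carbon that bears the hydrogen H4 and a furan ring, attached through a ring carbon that is not bonded to the ring oxygen. The reaction as drawn is `C[S@:5](=[O:3])[S:1][CH2:4]c1ccoc1>>C[S:5][OH:3].c1cc([CH:4]=[S:1])co1`. As drawn, from left to right, this step is a syn elimination of a thiosulfinate over five centres, giving a thiocarbonyl compound and a sulfenic acid. Two bonds break, H4-C4 and S1-S5, and H4-O3 forms. At the saddle point the reacting atoms form a ring of five atoms. One product is `C[S:5][OH:3]`: S5-O3 drops to a single bond, O3 now bears the former H4, and S5 bears only the methyl group and O3. The other product is `[S:1]=[CH:4]c1ccoc1`: C4-S1 rises to a double bond, and C4 now bears one hydrogen beside the furan ring. The geometries come from B3LYP-D3(BJ)/def2-SVP; the barriers, electronic energies in the gas phase, count from the reactant at its lowest located minimum. +1.9 kcal/mol: by so much this step's barrier moves from M06-2X/def2-TZVP, 25.0 kcal/mol, to ωB97M-V/def2-TZVP, 26.9 kcal/mol. In its class the 96 steps computed alike have a median move of +2.1 kcal/mol; between +1.8 kcal/mol and +2.2 kcal/mol fall eight of ten moves: this step lies inside that span. For a next step computed alike expect the barrier at ωB97M-V/def2-TZVP within 0.3 kcal/mol of its barrier at M06-2X/def2-TZVP plus the class's median: of the steps counted, eight of ten or more bear that out. With nothing added this step's barriers at M06-2X/def2-TZVP and at ωB97M-V/def2-TZVP lie 1.9 kcal/mol apart; the sum comes to 27.1 kcal/mol with the median, 0.2 kcal/mol away: within the allowance. This step belongs to the 96 steps counted.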